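Notes to self on a blind forecast and how the numbers came out. The forecaster could see the two drawn reactants, the drawn product, the bonds that change, and the level and medium asked for. It could not see any energy, any length or any bond order.

The reaction is `CC[CH:8]=[N+:3]=[N-:5].FC(F)(F)[C:9]#[CH:7]>>CC[C@H:8]1[N:3]=[N:5][CH:7]=[C:9]1C(F)(F)F`. To fix names, partner A is `CC[CH:8]=[N+:3]=[N-:5]`, which bears N3, N5 and C8, and partner B is `[CH:7]#[C:9]C(F)(F)F`, which bears C7 and C9. Reading the drawing: C8-C9 forms and N5-C7 forms, which closes a five-membered ring in the product. The ethyl group stays on C8 and the trifluoromethyl group stays on C9. C7 keeps its hydrogen.

Now the forecast, retold briefly. The forecaster reasoned that the diazo carbon would be the nucleophilic end of its molecule. It thought that the trifluoromethyl group should pull electrons out of the alkyne, so that the carbon-carbon contact should be the tighter of the two new contacts at the saddle point. The nitrogen-carbon contact was expected to be clearly longer. The forecaster argued that the ethyl group would push the filled orbital of the diazo compound up, and that the trifluoromethyl group would pull the empty orbital of the alkyne down. The forecaster concluded that the small gap should make the climb an easy one, even with the entropy cost counted in. The forecaster judged that two new sigma bonds and a ring would release a lot of energy, so that the saddle point should come early, with both new contacts still long.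

On to the computed geometry, one bond at a time. The optimised saddle point, a ring of five reacting atoms, has C8-C9 measuring 2.29 Å at the transition state. The forecast of 2.25 Å for C8-C9 came out 0.04 Å too short, which counts as a hit. The other closing contact appears as N5-C7 measuring 2.36 Å. For this distance, the forecast of 2.55 Å for N5-C7 came out 0.19 Å too long.

Next question: how far along are these bonds? A convention to note: by bond order is meant the Wiberg bond order in the IAO basis, by charge the IAO charge, at B3LYP-D3(BJ)/def2-SVP. In these terms C8-C9 stands at 26% of its change in bond order at the transition state, and N5-C7 stands at 21% of its change in bond order. Side by side, the bond order of C8-C9 at the transition state, 0.27, and that of N5-C7, 0.24, are about the same. Also worth writing down that on average the two forming bonds stand at 23% of their change in bond order at the transition state. On where the saddle point lies along the path: the blind forecast that the transition state would be early holds: the transition state is early.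

Last, the energies. Convention for these: unless something else is named, an energy here is a free energy (harmonic, 1 M) at ωB97M-V/def2-TZVP on geometries from B3LYP-D3(BJ)/def2-SVP in the gas phase, and a barrier is counted from the complex of the two partners. The two ends of the path are separated by a -52.3 kcal/mol reaction energy in free energy (harmonic, 1 M) between the minima at the two ends of the path at ωB97M-V/def2-TZVP//B3LYP-D3(BJ)/def2-SVP in the gas phase. For the climb itself the calculation gives a barrier in free energy (harmonic, 1 M) above the complex of the two partners at ωB97M-V/def2-TZVP//B3LYP-D3(BJ)/def2-SVP in the gas phase that comes to 14.5 kcal/mol. Set against that number, the blind forecast of 15.0 kcal/mol for the barrier in free energy (harmonic, 1 M) above the complex of the two partners at ωB97M-V/def2-TZVP//B3LYP-D3(BJ)/def2-SVP in the gas phase came out 0.5 kcal/mol too high, which counts as a hit.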